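On seeing `C[S@:8]([CH2:7][C:2](Oc1ccccc1)=[CH2:5])=[O:6]>>C[S:8][O:6][CH2:5][C:2](Oc1ccccc1)=[CH2:7]`, the forecaster thought of O6 swinging onto the end carbon C5 while S8 would let go of C7. The step drawn here, read from left to right, is a [2,3]-sigmatropic rearrangement of an allylic sulfoxide or selenoxide (the Mislow-Evans type).

Reading the drawing for my own notes: S8 carries the methyl group and O6, and C7 ties it to C2. C2 bears the phenoxy group, and C5 is the methylene end of the double bond. C5-O6 forms and C7-S8 breaks. C2-C7 rises to a double bond, and C5-C2 and S8-O6 each drop to a single bond. The reacting atoms form a ring of five atoms at the transition state.

The forecaster reasoned that both bonds would be long and partial at the same moment. The forecaster reasoned, mistakenly, that the phenoxy group would mainly stabilise partial positive character on C2 as C7-S8 loosened; any such charge would build on the ends of the allyl unit, C5 and C7, not on its middle carbon. The forecaster assumed that the methyl on sulfur would be a spectator. With that picture the forecaster guessed a figure for the barrier.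

The look of the transition state came next. The forecaster expected the product to be somewhat less stable than the reactant, so the step would be mildly uphill. That should pull the transition state slightly toward the product side. The forecaster reasoned that bond making and bond breaking were strongly coupled, so the geometry would look central. The forecaster expected C7-S8 to have stretched clearly beyond its normal length at that point. The forecaster expected C5-O6 to be still clearly longer than its final length. It guessed a figure for each bond.

Now to the calculation, energy first. Unless something else is named, an energy here is an electronic energy at ωB97M-V/def2-TZVP on geometries from B3LYP-D3(BJ)/def2-SVP in the gas phase and a barrier is counted from the reactant at its lowest located minimum. For the climb to the transition state, the calculation gives a 31.7 kcal/mol barrier at ωB97M-V/def2-TZVP//B3LYP-D3(BJ)/def2-SVP in the gas phase, in electronic energy, above the reactant at its lowest located minimum. The blind forecast of 22.0 kcal/mol for the barrier in electronic energy above the reactant at its lowest located minimum at ωB97M-V/def2-TZVP//B3LYP-D3(BJ)/def2-SVP in the gas phase lies 9.7 kcal/mol under the calculated value.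

Lengths next, starting with the forming bond. The product end of the path has a C5-O6 distance of 1.42 Å at the product end of the path, and the transition state has a C5-O6 distance of 2.08 Å at the transition state. The forecast of 2.05 Å for C5-O6 is 0.03 Å shorter than the calculated value and counts as a hit.

Now the breaking bond. The path opens with a C7-S8 distance of 1.88 Å at the reactant end of the path, and the optimised saddle point has a C7-S8 distance of 2.57 Å at the transition state. The forecast of 2.35 Å for C7-S8 is 0.22 Å shorter than the calculated value.

What sort of saddle point is this? It carries a single imaginary frequency of 279i cm-1. Of the stretching of the two forming and breaking bonds in the imaginary mode, C5-O6 makes up 72%.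

For how far each bond has come, I need the electronic description. Bond orders are Wiberg bond orders in the IAO basis and charges are IAO charges, at B3LYP-D3(BJ)/def2-SVP. The structure shows a C5-O6 bond order of 0.36 at the transition state and a C7-S8 bond order of 0.30. The remaining bonds of the ring stand at a C2-C7 bond order of 1.44, a C5-C2 bond order of 1.40 and an S8-O6 bond order of 1.15.

Sulfur has 1.04 e on S8 at the reactant end of the path, set beside 0.64 e on S8 at the transition state. Its oxygen has -0.87 e on O6 at the reactant end of the path, set beside -0.68 e on O6 at the transition state.

Last comes the position of the saddle point along the path. C5-O6 has made 37% of its change in bond order, and C7-S8 has made 64% of its change in bond order. The two forming and breaking bonds have made 51% of their change in bond order on average. The blind forecast that the transition state would be central holds: the transition state is central.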